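`CC[C:6]#[N+:3][S-:5].CC(C)(C)[C:1]#[CH:9]`

Which bonds does this step make and lose between its labelled atoms, and what stands on each of those atoms? An ethyl group sits on C6 and a tert-butyl group on C1, while C9 carries one hydrogen, as the drawing shows: `CC[C:6]#[N+:3][S-:5].CC(C)(C)[C:1]#[CH:9]>>CC[c:6]1[n:3][s:5][c:1](C(C)(C)C)[cH:9]1`. As drawn, from left to right, this step is a 1,3-dipolar cycloaddition of a nitrile sulfide to an alkyne. The first molecule, `CC[C:6]#[N+:3][S-:5]`, is an open chain in which C6 is triply bonded to N3 and N3 is singly bonded to S5. N3 bears a formal positive charge and S5 a formal negative charge. The second molecule, `[CH:9]#[C:1]C(C)(C)C`, is a terminal alkyne with C1 triply bonded to C9. The product, `CC[c:6]1[cH:9][c:1](C(C)(C)C)[s:5][n:3]1`, is one uncharged five-membered ring that holds one nitrogen and one sulfur atom. Two bonds form: C6-C9 joins the carbon with the ethyl group to the carbon with the hydrogen, and S5-C1 joins the sulfur to the carbon with the tert-butyl group. As drawn, no atom leaves its partner. C6-N3 is triple in the first molecule and double in a Kekulé drawing of the product, and C9-C1 is triple in the second molecule and double in that same drawing. C9 now stands between C6 and C1, and its hydrogen is the one hydrogen on the ring. By reaction energy is meant the difference between the separate, relaxed molecules of the two sides; both levels are run on one set of geometries, from B3LYP-D3(BJ)/def2-SVP; the comparison is of electronic energies in the gas phase. This step's reaction energy is -72.1 kcal/mol at B3LYP/def2-SVP and -81.0 kcal/mol at B3LYP-D3(BJ)/def2-SVP; that is a shift of -8.9 kcal/mol. Over 396 counted steps of this class, the median shift is -8.8 kcal/mol, with eight of ten between -10.6 kcal/mol and -7.0 kcal/mol; this step is among those counted and lies inside that span. For a further step of this class, the reaction energy at B3LYP-D3(BJ)/def2-SVP is estimated as the one at B3LYP/def2-SVP less 8.8 kcal/mol, with a margin of 1.8 kcal/mol, as far as that span reaches from the median; what the margin covers is the shift's spread among the counted steps, not the error of either level. On this step: -72.1 kcal/mol less 8.8 kcal/mol gives -80.9 kcal/mol, where B3LYP-D3(BJ)/def2-SVP gives -81.0 kcal/mol; 0.1 kcal/mol apart, inside the margin.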